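Start with what sits on the reacting atoms, all of it visible in the drawn reaction: `C/[N:8]=[N+:4](\C)[N-:6]C(=O)C(F)(F)F.CO[C:3](C)=[CH2:5]>>CO[C@@:3]1(C)[N:8](C)[N:4](C)[N:6](C(=O)C(F)(F)F)[CH2:5]1`. One molecule, `C/[N:8]=[N+:4](\C)[N-:6]C(=O)C(F)(F)F`, is a chain of three nitrogens, N8, N4 and N6. N8 carries a methyl group and is double-bonded to N4. N4, the middle atom, carries another methyl group and the formal plus charge. N6 carries the formal minus charge and a trifluoroacetyl group, which is bonded to it through the carbonyl carbon, and the trifluoromethyl group stands on the far side of that carbonyl carbon. The other molecule, `CO[C:3](C)=[CH2:5]`, is a small alkene. C3 bears a methoxy group and a methyl group. C5 is a bare methylene end with two hydrogens.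

As drawn, from left to right, this step is a 1,3-dipolar cycloaddition of an azimine to an alkene.

The labels tell which end meets which. N8, the methyl-bearing end of the nitrogen chain, meets C3, the carbon with the methoxy group. N6, the end with the trifluoroacetyl group, meets the methylene carbon C5. Two bonds form, N8-C3 and N6-C5. Nothing breaks outright. N8-N4 drops to a single bond, and C3-C5 drops to a single bond. N4 gains no new partner in the step; it sits between the two end atoms of the chain and keeps its methyl group.

The product is `CO[C@@:3]1(C)[N:8](C)[N:4](C)[N:6](C(=O)C(F)(F)F)[CH2:5]1`, a saturated ring of five atoms: three nitrogens in a row and two carbons. The formal charges of the chain are gone, and every ring atom is neutral as drawn. The groups stay where they were. N8 and N4 each still hold a methyl group, and N6 still holds the trifluoroacetyl group. C3 still holds its methoxy and methyl groups, and with its two new ring neighbours, N8 and C5, it is now a stereocentre, drawn with one configuration. C5 is now a ring methylene between C3 and N6. The calculation takes this step through a transition state of endo shape. Endo and exo go by the alkene's methyl group here, and not by its ether group.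

A bond's progress is the share made of its change in Wiberg bond order from end to end of the path; the energies, electronic, in the gas phase, at B3LYP-D3(BJ)/def2-SVP, count from the complex of the two partners. The step has a barrier of 18.8 kcal/mol and a reaction energy of -25.8 kcal/mol. The saddle point in numbers: N8-C3 2.13 Å (bond order 0.37) and N6-C5 2.09 Å (bond order 0.38). There the two forming bonds have come 39% of their way on the mean; in its class, 45 steps computed alike, the median is 39% and eight of ten lie between 35% and 41%: this step lies inside that span. Halved at the median of their reaction energies, -26.9 kcal/mol, these steps show a median of 38% at the saddle points of the more downhill half and of 40% in the other half: in this class the bonds have come less far at the saddle points of the more downhill steps; this step is of the less downhill half. Beside two other classes computed alike, from the most downhill on, each with its median reaction energy and the median of how far the bonds have come at its saddle points: a 1,3-dipolar cycloaddition of an azomethine ylide to an alkyne, 123 steps: -67.2 kcal/mol, 21%; this step's class, 45 steps: -26.9 kcal/mol, 39%; a Chugaev elimination, 42 steps: +2.6 kcal/mol, 45%. Within 4 points of the median of this step's class: there lie eight of ten or more of its steps, and so much a next step of the class has to allow for; less far the more downhill that next step is.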